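`C[Si](C)(C)[C:8]#[N+:2][O-:3].Cl[CH:4]=[CH2:9]`

What does exchanging the trimethylsilyl group on C8 for a 4-methoxyphenyl group do to the barrier of the nitrile oxide cycloaddition with vinyl chloride, and to its transition state?

As drawn, the trimethylsilyl member is `C[Si](C)(C)[C:8]#[N+:2][O-:3].Cl[CH:4]=[CH2:9]>>C[Si](C)(C)[C:8]1=[N:2][O:3][C@@H:4](Cl)[CH2:9]1`. The 4-methoxyphenyl member is `COc1ccc([C:8]#[N+:2][O-:3])cc1.Cl[CH:4]=[CH2:9]>>COc1ccc([C:8]2=[N:2][O:3][C@H:4](Cl)[CH2:9]2)cc1`. In both, the varied group sits directly on C8, an atom of the dipole that forms a new bond. The atom attached to C8 is silicon in one member and a ring carbon in the other. The partner `[CH2:9]=[CH:4]Cl` carries chlorine on C4, and C9 is its methylene end. Two bonds form, C8-C9 and O3-C4. The drawn product has a ring of five atoms: C8, N2, O3, C4 and C9.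

From these structures the forecaster reasoned that the aryl ring would conjugate with the carbon-nitrogen triple bond and stabilise the linear dipole. Bending at the transition state should give up part of that stabilisation, and the distortion should cost the aryl member extra. The forecaster thought that the trimethylsilyl group would have no such system to give up. It reasoned that silicon would raise the dipole's occupied frontier orbital. It judged that the gain from the methoxy group in that orbital would be outweighed by the stabilisation of the linear dipole. The forecaster expected the trimethylsilyl member to have the lower barrier, and it guessed a size for the gap.

Now the barriers. What follows is electronic energy at ωB97M-V/def2-TZVP on geometries from B3LYP-D3(BJ)/def2-SVP in the gas phase, with each barrier counted from the separated molecules, wherever nothing else is named. The blind forecast that the trimethylsilyl member would have the lower barrier does not hold: the barrier in electronic energy above the separated molecules at ωB97M-V/def2-TZVP//B3LYP-D3(BJ)/def2-SVP in the gas phase for the trimethylsilyl member, 19.9 kcal/mol, is higher than that for the 4-methoxyphenyl member, 14.5 kcal/mol. In the calculation, the barrier in electronic energy above the separated molecules at ωB97M-V/def2-TZVP//B3LYP-D3(BJ)/def2-SVP in the gas phase of the trimethylsilyl member lies 5.4 kcal/mol above that of the 4-methoxyphenyl member. The blind forecast of 2.5 kcal/mol for the gap by which the trimethylsilyl member would lie below the other, both barriers taken in electronic energy above the separated molecules at ωB97M-V/def2-TZVP//B3LYP-D3(BJ)/def2-SVP in the gas phase, came out 7.9 kcal/mol too large. The geometry's own functional gives a second pair of barriers: the barrier in electronic energy above the separated molecules at B3LYP-D3(BJ)/def2-SVP in the gas phase for the trimethylsilyl member, 15.2 kcal/mol, is higher than that for the 4-methoxyphenyl member, 9.7 kcal/mol.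

Next come the transition states of the two members. By bond order is meant the Wiberg bond order in the IAO basis, by charge the IAO charge, at B3LYP-D3(BJ)/def2-SVP. The transition state is early in both members.

The group stands on C8. The bond to ask about is C8-C9. C8-C9 at the transition state of the 4-methoxyphenyl member, 2.17 Å, is longer than that bond at the transition state of the trimethylsilyl member, 2.09 Å. O3 is joined to C8 through N2, and C4 carries the chlorine. The other new bond is O3-C4. O3-C4 at the transition state of the 4-methoxyphenyl member, 2.37 Å, is longer than that bond at the transition state of the trimethylsilyl member, 2.28 Å.

The atom that bears the group comes up again with its charge. The charge on C8 at the transition state of the 4-methoxyphenyl member, 0.03 e, is more positive than that at the transition state of the trimethylsilyl member, -0.26 e. At the remaining atoms of the forming ring, the two members are about the same in the charge on O3, the charge on C9 and the charge on C4, all at the transition state.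

The step ends in the drawn ring. The reaction energy in electronic energy between the separate, relaxed molecules of the two sides at ωB97M-V/def2-TZVP//B3LYP-D3(BJ)/def2-SVP in the gas phase for the 4-methoxyphenyl member, -52.9 kcal/mol, is lower than that for the trimethylsilyl member, -37.8 kcal/mol.

Does the C8-C9 distance at the transition state go along with the barrier in this pair?

In this pair the lower barrier in electronic energy above the separated molecules at ωB97M-V/def2-TZVP//B3LYP-D3(BJ)/def2-SVP in the gas phase goes with the longer C8-C9 distance at the transition state.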